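What could the forecaster see? Only the drawn structures, the bonds that change, and the question asked. No energy, no length, no bond order from any calculation. I start from the same place.

The reactant is `C1CNOC1`, a saturated ring of five atoms. With labels it is `[CH2:6]1[O:2][NH:4][CH2:5][CH2:9]1`. The products are `[CH3:9][CH:6]=[O:2]` and `[CH2:5]=[NH:4]`. I go round the bonds. N4-O2 breaks. C5-C9 breaks. C6-H6 breaks. C9-H6 forms. C6-O2 rises to a double bond. C5-N4 rises to a double bond. The ring comes apart into two pieces, and H6 moves from C6 to its neighbour C9. The reacting atoms are H6, C6, O2, N4, C5 and C9.

Now the forecast. The forecaster reasoned that three bonds must be loosened in one event. It reasoned that the ring carries no substituent that could stabilise radical or ionic character at C5, C9 or N4. The hydrogen was expected to cross within an awkward geometry, and that should cost energy. From this the forecaster guessed its barrier.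

For the geometry, the forecaster judged N4-O2 to be the weakest bond of the ring. That bond should therefore be stretched a good way toward rupture at the saddle point. The hydrogen transfer was expected to stand roughly midway, with C6-H6 clearly extended.

For the position, the forecaster thought that the energy released would pull the saddle point toward the reactant side. It reasoned that the many bond changes would still demand considerable distortion. Weighing the two, the forecaster guessed a central transition state.

Now I turn to the calculation, geometry before energy. I begin at the nitrogen-oxygen bond. The optimised ring has an N4-O2 distance of 1.42 Å at the reactant end of the path, and the saddle point has an N4-O2 distance of 2.26 Å at the transition state. On this bond, the forecast of 2.00 Å for N4-O2 came out 0.26 Å too short.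

Next the hydrogen. It starts from a C6-H6 distance of 1.11 Å at the reactant end of the path, and the saddle point shows a C6-H6 distance of 1.20 Å at the transition state. The forecast of 1.35 Å for C6-H6 came out 0.15 Å too long, which counts as a hit. I check the other side of the transfer too: C6-H6 at the transition state, 1.20 Å, is shorter than C9-H6, 1.65 Å. The carbon-carbon bond goes from a C5-C9 distance of 1.55 Å at the reactant end of the path to a C5-C9 distance of 2.12 Å at the transition state.

How far has each bond come? A convention is needed here: by bond order is meant the Wiberg bond order in the IAO basis, by charge the IAO charge, at B3LYP-D3(BJ)/def2-SVP. Then, bond by bond, N4-O2 has covered 75% of the way to its product bond order at the transition state, and C5-C9 has covered 62% of the way to its product bond order. For the hydrogen, C6-H6 has covered 34% of the way to its product bond order, and C9-H6 has covered 24% of the way to its product bond order. By both length and bond order, the hydrogen transfer is less far along than the forecaster's guess of roughly midway. I commit to what can be said of the pairs: N4-O2 is further along than C6-H6 at the transition state, and at the transition state, C5-C9 is further along than C9-H6. The spread among the bonds is expressed by a synchronicity of 0.73 at the transition state. As for the course of the reaction, the path runs in one stage.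

What moves at the very top? The saddle point has a single imaginary frequency of 878i cm-1. Within that mode, of the stretching of the four forming and breaking bonds in the imaginary mode, C9-H6 makes up 76%, while of the stretching of the four forming and breaking bonds in the imaginary mode, N4-O2 makes up 2%.

Where does the saddle point stand overall? On average the four forming and breaking bonds stand at 49% of their change in bond order at the transition state. Regarding its position, the blind forecast that the transition state would be central holds: this is a central transition state.

Only the energies remain. The convention comes before them: unless something else is named, an energy here is an electronic energy at ωB97M-V/def2-TZVP on geometries from B3LYP-D3(BJ)/def2-SVP in the gas phase, and a barrier is counted from the minimum at the reactant end of the path. The fragmentation has a reaction energy in electronic energy between the minima at the two ends of the path at ωB97M-V/def2-TZVP//B3LYP-D3(BJ)/def2-SVP in the gas phase that comes to -15.3 kcal/mol. The climb to the saddle point comes out as a barrier of 71.3 kcal/mol in electronic energy above the minimum at the reactant end of the path at ωB97M-V/def2-TZVP//B3LYP-D3(BJ)/def2-SVP in the gas phase. Against that figure, the blind forecast of 45.0 kcal/mol for the barrier in electronic energy above the minimum at the reactant end of the path at ωB97M-V/def2-TZVP//B3LYP-D3(BJ)/def2-SVP in the gas phase came out 26.3 kcal/mol too low.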